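Student: Which bonds are made and broken at the labelled atoms in `CO[C:9]1=[C:4](OC)[C@@H:3](C(F)F)[C:7]1=O>>CO[C:9](/[C:4](OC)=[CH:3]\C(F)F)=[C:7]=O`, and what barrier does the calculation give for it?

Tutor: The bond to break is C7-C3, the ring bond between the carbonyl carbon C7 and the carbon C3. The step drawn here, read from left to right, is an electrocyclic ring opening of a cyclobutenone to a vinylketene. Take the reactant first. It is a four-membered ring of C9, C4, C3 and C7, with a double bond between C9 and C4 and a carbonyl group at C7. C9 and C4 each carry a methoxy group, and C3 is a stereocentre with one hydrogen and a difluoromethyl group. With C7-C3 broken, the ring is open and the product is a chain. C7-C9 rises to a double bond, and C7 then stands between C9 and the oxygen as the ketene carbon. C4-C3 rises to a double bond as well, and C9-C4 drops to a single bond. As drawn, the difluoromethyl group on C3 lies on the same side of the C4-C3 double bond as C9, and the hydrogen on C3 lies on the same side as the methoxy group of C4. Nothing was optimised in a solvent model: the gas-phase geometries are kept, and the energy in such a model is computed on them as they are; a barrier is counted from the reactant at its lowest located minimum; all barriers rest on electronic energies from B3LYP-D3(BJ)/def2-SVP. For this step a barrier of 29.4 kcal/mol in the gas phase stands beside one of 30.2 kcal/mol in a conductor-like polarizable continuum model of acetonitrile; the shift with the change of medium is +0.8 kcal/mol. Among the steps counted for the class, 919 in all, the shifts centre on a median of +1.4 kcal/mol, with eight of ten inside +0.4 kcal/mol to +2.1 kcal/mol; this step is one of the counted; it lies within that span. If a further step of this class is in question, to get the barrier in the conductor-like model of acetonitrile, add 1.4 kcal/mol to the one in the gas phase, plus or minus 1.0 kcal/mol, the farthest that the span runs from its median; the margin is on the shift alone, not on how true the continuum model is; the margin of this class is larger than half of its median shift (1.0 kcal/mol against 1.4 kcal/mol): in eight of ten counted steps the barrier shifts the same way, by +0.4 kcal/mol at one end and +2.1 kcal/mol at the other. This step's barrier by the rule is 29.4 kcal/mol plus 1.4 kcal/mol, which is 30.8 kcal/mol; the calculation in the conductor-like model of acetonitrile gives 30.2 kcal/mol, a distance of 0.6 kcal/mol, inside the margin; the barrier in the gas phase, left as it is, lies 0.8 kcal/mol from the value computed in the conductor-like model of acetonitrile.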